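In `C[C:3](N/C=N\N)=[O:9].[H][H]>>C[CH:3](N/C=N\N)[OH:9]`, the carbonyl carbon C3 bears a methyl group and a nitrogen, and its double bond runs to O9, an oxygen with no further substituent. Sorted by what happens to the bonds, this step stands with steps that start from two molecules, from a public data set, recomputed alike, in which likewise a carbon-hydrogen bond forms, a hydrogen-oxygen bond forms, a hydrogen-hydrogen bond breaks and a carbon-oxygen double bond becomes a single bond. Membership goes by the changing bonds and by which of them share an atom, not by what else the molecules bear; the largest member has 9 non-hydrogen atoms. The organic reactant has seven non-hydrogen atoms. Its acetyl group, which holds C3 and O9, stands on a nitrogen that carries one hydrogen. That nitrogen is joined to a carbon with one hydrogen, this carbon is double-bonded to a second nitrogen, and the chain ends there in an amino group. The other reactant is molecular hydrogen, the atoms Ha and Hb joined by a single bond. Neither C3 nor O9 bears a hydrogen in the drawn reactant. Four atoms react: C3, O9, Ha and Hb. Ha-Hb breaks, with Hb passing to carbon as C3-Hb forms and Ha passing to oxygen as O9-Ha forms, and C3-O9 drops to a single bond. At the saddle point, these reacting atoms form a ring of four atoms. New in the product is a hydroxyl group on C3 with Hb beside it, and C3 now bears four different groups. Geometries from B3LYP-D3(BJ)/def2-SVP; on them electronic energies in the gas phase, barriers from the separated molecules. This step's barrier reads 62.3 kcal/mol at B3LYP-D3(BJ)/def2-SVP and 64.6 kcal/mol at ωB97M-V/def2-TZVP, a move by +2.3 kcal/mol. Of its class 44 steps are computed alike: for them that move has a median of +2.1 kcal/mol, and eight of ten lie between +0.9 kcal/mol and +3.1 kcal/mol: this step lies inside that span. What carries over to a next step computed alike is the barrier at B3LYP-D3(BJ)/def2-SVP plus the class's median, with an allowance of 1.2 kcal/mol, as an estimate of the barrier at ωB97M-V/def2-TZVP: eight of ten or more of the counted steps lay inside. Left as it stands, this step's 62.3 kcal/mol at B3LYP-D3(BJ)/def2-SVP lies 2.3 kcal/mol from its barrier at ωB97M-V/def2-TZVP; once the median is added the distance is 0.2 kcal/mol (the sum: 64.4 kcal/mol): within the allowance. This step belongs to the 44 steps counted.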